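Look first at what sits on the two alkene carbons. The alkenes are `C/[CH:4]=[CH:5]\OC(F)(F)F` and `C/[CH:4]=[CH:5]\CC#N`, and each meets the same partner, `[CH2-:7]/[N+:8](C)=[CH:9]\CC`, with an ethyl group on C9, a methyl group on N8 and a bare methylene at C7. Both alkenes have a methyl group on C4, and the one change is the group on C5. In the trifluoromethoxy member, oxygen is attached straight to C5; in the cyanomethyl member, a methylene is attached to C5 and the cyano group sits on that methylene. The trifluoromethoxy reaction as drawn is `CC/[CH:9]=[N+:8](/C)[CH2-:7].C/[CH:4]=[CH:5]\OC(F)(F)F>>CC[C@H:9]1[N:8](C)[CH2:7][C@H:4](C)[C@@H:5]1OC(F)(F)F`. Two bonds form, C9-C5 and C7-C4, and the changed group stands directly on C5, an atom that gains a bond.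

The forecaster reasoned that the dipole would attack as the nucleophile. The forecaster expected negative charge to gather on C5. The forecaster thought the cyano group would steady that charge through the carbon framework. The forecaster argued that the oxygen lone pairs would repel that charge and would make the alkene a poorer partner. The forecaster expected the cyanomethyl member to have the lower barrier, and it guessed a figure for the gap.

For the energies, the level is ωB97M-V/def2-TZVP//B3LYP-D3(BJ)/def2-SVP in the gas phase, the energies are given in electronic energy and a barrier is counted from the separated molecules, unless something else is named. The blind forecast that the cyanomethyl member would have the lower barrier holds: the barrier in electronic energy above the separated molecules at ωB97M-V/def2-TZVP//B3LYP-D3(BJ)/def2-SVP in the gas phase for the cyanomethyl member, 0.7 kcal/mol, is lower than that for the trifluoromethoxy member, 2.4 kcal/mol. On the size of the gap, the blind forecast of 1.5 kcal/mol for the gap by which the cyanomethyl member would lie below the other, both barriers taken in electronic energy above the separated molecules at ωB97M-V/def2-TZVP//B3LYP-D3(BJ)/def2-SVP in the gas phase, came out 0.2 kcal/mol too small, which counts as a hit. Going from the trifluoromethoxy group to the cyanomethyl group on C5, the barrier in electronic energy above the separated molecules at ωB97M-V/def2-TZVP//B3LYP-D3(BJ)/def2-SVP in the gas phase of the cyanomethyl member lies 1.7 kcal/mol below that of the trifluoromethoxy member.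

Next come the transition states themselves. In each, the reacting atoms form a ring of five atoms, and the shape is endo in both members. The changed group stands on C5. The bond to ask about next is C9-C5, the new bond at that carbon. C9-C5 at the transition state of the trifluoromethoxy member, 2.42 Å, is shorter than that bond at the transition state of the cyanomethyl member, 2.48 Å. The other new bond, C7-C4, joins the methyl-bearing carbon to the methylene end, and C7-C4 at the transition state of the cyanomethyl member, 2.43 Å, is shorter than that bond at the transition state of the trifluoromethoxy member, 2.49 Å. Reading across each member, C7-C4 at the transition state of the trifluoromethoxy member, 2.49 Å, is longer than C9-C5, 2.42 Å, and C7-C4 at the transition state of the cyanomethyl member, 2.43 Å, is shorter than C9-C5, 2.48 Å.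

For how far each bond has come, the bond orders are of Wiberg's kind, in the IAO basis, at B3LYP-D3(BJ)/def2-SVP. Measured that way, at the transition state of the trifluoromethoxy member, C7-C4 and C9-C5 are about equally far along, and C7-C4 and C9-C5 are about equally far along at the transition state of the cyanomethyl member. The two members are about the same in the share of its change in bond order that C9-C5 has made and the share of its change in bond order that C7-C4 has made, all at the transition state. Along the path as a whole, the transition state is early in both members. The two paths end at the ring products, `CC[C@@H]1[C@@H](OC(F)(F)F)[C@@H](C)CN1C` on one side and `CC[C@H]1[C@H](CC#N)[C@H](C)CN1C` on the other, and the reaction energy in electronic energy between the separate, relaxed molecules of the two sides at ωB97M-V/def2-TZVP//B3LYP-D3(BJ)/def2-SVP in the gas phase for the trifluoromethoxy member, -73.4 kcal/mol, and that for the cyanomethyl member, -72.9 kcal/mol, are about the same.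

Which way does the C9-C5 distance go with the barrier in this pair?

In this pair the lower barrier in electronic energy above the separated molecules at ωB97M-V/def2-TZVP//B3LYP-D3(BJ)/def2-SVP in the gas phase goes with the longer C9-C5 distance at the transition state.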